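`[H]/N=[C:5](\C)[OH:3].C=[C:2]=[O:9]`

The bonds to be made and broken lie among C2, O3, C5 and O9 in the reaction `[H]/N=[C:5](\C)[OH:3].C=[C:2]=[O:9]>>[H]/N=[C:5](\C)[O:9][C:2](=C)[OH:3]`. A class here gathers steps in which the same bonds change; in this step two carbon-oxygen bonds form, a carbon-oxygen bond breaks and a carbon-oxygen double bond becomes a single bond; its fellow members are steps that start from two molecules, from a public data set, recomputed here. In the steps of one class the same bonds change and the same ones share an atom; the members have at most 10 non-hydrogen atoms. One reactant, `[H]/N=[C:5](\C)[OH:3]`, is the imidic acid form of acetamide: C5 carries a methyl group, a double bond to a nitrogen with one hydrogen, and O3, which is a hydroxyl oxygen. The other, `C=[C:2]=[O:9]`, is ketene: C2 has two neighbours, a methylene carbon and O9, and is doubly bonded to each, while O9 bears nothing further. C2-O3 forms, and O3 reaches C2 with its hydrogen still on it. C5-O3 breaks and C5-O9 forms, which hands C5 a new oxygen in exchange for its old one. C2-O9 drops to a single bond. At the saddle point the reacting atoms C2, O3, C5 and O9 form a ring of four atoms. In the product, `[H]/N=[C:5](\C)[O:9][C:2](=C)[OH:3]`, O9 links C5 to C2, and C2 now bears the hydroxyl group O3 as well as O9 and its methylene carbon, while C5 bears no hydroxyl group any longer. Geometries from B3LYP-D3(BJ)/def2-SVP; on them electronic energies in the gas phase, barriers from the separated molecules. From B3LYP/def2-SVP to B3LYP-D3(BJ)/def2-SVP this step's barrier goes from 52.0 kcal/mol to 47.8 kcal/mol: by -4.2 kcal/mol. Of its class 102 steps are computed alike: for them that move has a median of -4.5 kcal/mol, and eight of ten lie between -6.0 kcal/mol and -3.7 kcal/mol: this step lies inside that span. For a next step computed alike expect the barrier at B3LYP-D3(BJ)/def2-SVP within 1.5 kcal/mol of its barrier at B3LYP/def2-SVP plus the class's median: the sum lay that near in eight of ten or more of the steps counted. This step itself: 52.0 kcal/mol at B3LYP/def2-SVP against 47.8 kcal/mol at B3LYP-D3(BJ)/def2-SVP, 4.2 kcal/mol apart; with the median added 47.5 kcal/mol, 0.3 kcal/mol apart: within the allowance. This step is itself among the 102 steps counted.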